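In the reactant of the step `[H]/N=C\[N:6](C)[O:2][CH:8]=C>>[H]/N=C\[N+:6](C)([O-:2])[CH:8]=C`, N6 bears a methyl group and an imine carbon, and O2, its third neighbour, bears the vinyl carbon C8. The steps of one class all share one pattern of changing bonds between the same elements; in this step a carbon-nitrogen bond forms and a carbon-oxygen bond breaks; the members are steps that start from one molecule, taken from two public data sets and computed anew. In the steps of one class the same bonds change and the same ones share an atom; the members have at most 10 non-hydrogen atoms. The reactant is an open chain of neutral atoms. The imine group on N6 is a single carbon with one hydrogen, doubly bonded to a nitrogen that has a hydrogen of its own. O2 has two neighbours, N6 and C8, and links the nitrogen and the vinyl group through two single bonds. C8 is the inner carbon of that vinyl group: it carries one hydrogen and a double bond to a terminal methylene carbon. Read along the chain, the three reacting atoms run N6, O2, C8, with O2 as the single atom between the two that become bonded. N6-C8 forms and C8-O2 breaks in the same step, and C8 exchanges O2 for N6 as its neighbour. The product holds the new N6-C8 bond: N6 now has four neighbours and a formal positive charge, and O2, bonded to N6 alone, bears a formal negative charge. The two barriers are taken from the minimum at the reactant end of the path; one level serves throughout, B3LYP-D3(BJ)/def2-SVP, for geometries and harmonic frequencies too; free energies are for an ideal gas at 1 atm, 298.15 K; in this class one molecule passes through the saddle point. Three terms lead from the electronic barrier to the free energy of activation: zero-point energy, thermal enthalpy, and minus the temperature times the entropy, each as a change. This step's barrier is 62.2 kcal/mol in electronic energy and 61.0 kcal/mol in free energy: a correction of -1.2 kcal/mol. Four in five of 111 counted steps of the class show a correction from -2.4 kcal/mol to -0.5 kcal/mol, median -1.6 kcal/mol; this step's correction lies inside that range. The rule to carry over: electronic barrier less 1.6 kcal/mol gives the barrier in free energy, within 1.1 kcal/mol for at least four in five counted steps. Tried on this step: 62.2 kcal/mol with 1.6 kcal/mol taken off comes to 60.6 kcal/mol; the calculation gives 61.0 kcal/mol: 0.4 kcal/mol off, inside the margin.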